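`CC(C)(C)[C:4]#[N+:3][N-:1]C.CC[C:7]#[CH:2]`

Let us start with what the drawing gives us. A tert-butyl group sits on C4, a methyl group sits on N1, and N3 stands between them. On the other partner an ethyl group sits on C7, and C2 carries a hydrogen. Here is the step: `CC(C)(C)[C:4]#[N+:3][N-:1]C.CC[C:7]#[CH:2]>>CC[c:7]1[c:4](C(C)(C)C)[n:3][n:1](C)[cH:2]1`. As drawn, from left to right, this step is a 1,3-dipolar cycloaddition of a nitrile imine to an alkyne. C4-C7 and N1-C2 are the two new bonds, and the drawn product holds a five-membered ring.

What would someone with only these structures say? The forecaster reasoned that C4 would sooner bond to the terminal carbon C2, so this orientation should be the less favourable one. It expected the tert-butyl and ethyl groups to meet across C4-C7 and to push the barrier up. The forecaster thought the reactive dipole would offset part of that. The reaction should be strongly downhill, the forecaster's case being the trade of two pi bonds for two new single bonds and the gain of the ring. It expected the neighbouring tert-butyl and ethyl groups to temper that slightly.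

Before any energy goes on the board, we fix the convention: the level is ωB97M-V/def2-TZVP//B3LYP-D3(BJ)/def2-SVP in the gas phase, the energies are given in electronic energy and a barrier is counted from the separated molecules, unless something else is named. The climb to the saddle point comes out as a barrier of 8.8 kcal/mol at ωB97M-V/def2-TZVP//B3LYP-D3(BJ)/def2-SVP in the gas phase, in electronic energy, above the separated molecules. On the height of this climb, the blind forecast of 14.0 kcal/mol for the barrier in electronic energy above the separated molecules at ωB97M-V/def2-TZVP//B3LYP-D3(BJ)/def2-SVP in the gas phase turned out 5.2 kcal/mol too high.

Now we walk through the kinds of energy. Zero-point energy brings us to a barrier of 9.7 kcal/mol at ωB97M-V/def2-TZVP//B3LYP-D3(BJ)/def2-SVP in the gas phase, in electronic energy with zero-point energy, above the separated molecules. By the enthalpy of activation we mean the enthalpy of the transition state minus that of the reactants, with vibrational zero-point and thermal terms included. For this quantity we write a barrier of 9.2 kcal/mol at ωB97M-V/def2-TZVP//B3LYP-D3(BJ)/def2-SVP in the gas phase, in enthalpy, above the separated molecules. Free energy puts the step at a barrier of 22.7 kcal/mol at ωB97M-V/def2-TZVP//B3LYP-D3(BJ)/def2-SVP in the gas phase, in free energy (harmonic, 1 atm), above the separated molecules. Going from electronic energy to free energy (harmonic, 1 atm) at B3LYP-D3(BJ)/def2-SVP in the gas phase raises the barrier, counted from the separated molecules, by 13.9 kcal/mol. With the low modes treated differently, we have a barrier of 22.9 kcal/mol at ωB97M-V/def2-TZVP//B3LYP-D3(BJ)/def2-SVP in the gas phase, in free energy (low modes after Grimme, 1 atm), above the separated molecules. A switch of standard state gives a barrier of 20.8 kcal/mol at ωB97M-V/def2-TZVP//B3LYP-D3(BJ)/def2-SVP in the gas phase, in free energy (harmonic, 1 M), above the separated molecules. The same switch for the low-mode treatment gives a barrier of 21.1 kcal/mol at ωB97M-V/def2-TZVP//B3LYP-D3(BJ)/def2-SVP in the gas phase, in free energy (low modes after Grimme, 1 M), above the separated molecules.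

Each of these counts from the separated molecules. The two partners also form a complex, a starting point of its own. From there we read a barrier of 11.5 kcal/mol at ωB97M-V/def2-TZVP//B3LYP-D3(BJ)/def2-SVP in the gas phase, in electronic energy, above the complex of the two partners. The free-energy counterpart is a barrier of 15.7 kcal/mol at ωB97M-V/def2-TZVP//B3LYP-D3(BJ)/def2-SVP in the gas phase, in free energy (harmonic, 1 atm), above the complex of the two partners. How far apart do the two zeros lie? Counted from the complex of the two partners the barrier in electronic energy at B3LYP-D3(BJ)/def2-SVP in the gas phase is 3.9 kcal/mol higher than counted from the separated molecules. Keep basis-set superposition in mind: with a double-zeta basis, partners that sit close use each other's basis functions, so the complex and the saddle point both come out a few kcal/mol too low relative to the separated molecules.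

Where does the step lead? The step delivers a -106.8 kcal/mol reaction energy at ωB97M-V/def2-TZVP//B3LYP-D3(BJ)/def2-SVP in the gas phase, in electronic energy, between the minima at the two ends of the path. We also note a -104.5 kcal/mol reaction energy at B3LYP-D3(BJ)/def2-SVP in the gas phase, in electronic energy, between the minima at the two ends of the path. We finish with a -109.6 kcal/mol reaction energy at ωB97M-V/def2-TZVP//B3LYP-D3(BJ)/def2-SVP in the gas phase, in electronic energy, between the separate, relaxed molecules of the two sides. The blind forecast of -82.0 kcal/mol for the reaction energy in electronic energy between the separate, relaxed molecules of the two sides at ωB97M-V/def2-TZVP//B3LYP-D3(BJ)/def2-SVP in the gas phase turned out 27.6 kcal/mol too high.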